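At first sight of the structures the forecaster pictured a double hydrogen transfer in which one molecule would hand two hydrogens across a ring to the two ends of the carbon-nitrogen double bond of the other. Partner A is `[NH2:7][OH:9]`, which bears N7, H9, H7 and O9, and partner B is `[CH2:3]=[N:5]O`, which bears C3 and N5. In partner A, H9 is bonded to O9 and H7 to N7. In partner B, C3 and N5 are joined by the double bond, and N5 also carries a hydroxyl group. Two bonds form, H9-N5 and H7-C3, and two break, O9-H9 and N7-H7. N7-O9 rises to a double bond, and C3-N5 drops to a single bond.

The forecaster reasoned that H9 was the more acidic hydrogen and would pass to the basic N5 with proton-like character. The forecaster reasoned that the passage of H7 to C3 would carry hydride-like character. The forecaster concluded that O9-H9 would be stretched less than N7-H7 at the transition state. The forecaster judged the step to be close to neutral or mildly exothermic, and it expected a transition state near the middle of the path. The forecaster argued that the hydroxyl group on N5 would make that nitrogen slightly less basic. It reasoned that the hydroxyl group of partner A would make this molecule a poor source of hydrogen. Both effects should push the barrier toward the upper side of what a cyclic hydrogen transfer of this sort would need.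

The calculation now takes up these questions in turn, energy before geometry. The level is ωB97M-V/def2-TZVP//B3LYP-D3(BJ)/def2-SVP in the gas phase and the energies are given in electronic energy, unless something else is named; a barrier is counted from the separated molecules. Turning partner A and partner B into the two products comes with a reaction energy in electronic energy between the separate, relaxed molecules of the two sides at ωB97M-V/def2-TZVP//B3LYP-D3(BJ)/def2-SVP in the gas phase that comes to 20.3 kcal/mol. At this level the step is endothermic, well uphill of the forecaster's guess that it would be close to neutral or mildly exothermic. The height of the saddle point is the next question. With the saddle point and the minima on both sides kept as optimised at B3LYP-D3(BJ)/def2-SVP, the barrier in electronic energy above the separated molecules in the gas phase comes to 30.0 kcal/mol at B3LYP-D3(BJ)/def2-SVP, 43.5 kcal/mol at M06-2X/def2-TZVP and 43.7 kcal/mol at ωB97M-V/def2-TZVP. The blind forecast of 33.0 kcal/mol for the barrier in electronic energy above the separated molecules at ωB97M-V/def2-TZVP//B3LYP-D3(BJ)/def2-SVP in the gas phase lies 10.7 kcal/mol under the calculated value.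

Two terms describe the partners as they stand at the saddle point. The electronic distortion energy of partner A at B3LYP-D3(BJ)/def2-SVP in the gas phase, 74.1 kcal/mol, is larger than that of partner B, 13.8 kcal/mol. Opposite the cost of this deformation stands an electronic interaction energy of -57.8 kcal/mol between the two distorted partners at the transition state at B3LYP-D3(BJ)/def2-SVP in the gas phase. The frontier orbitals of the separate partners offer two pairings. The gap from the HOMO of partner A to the LUMO of partner B at B3LYP-D3(BJ)/def2-SVP, 6.6 eV, is smaller than the gap from the HOMO of partner B to the LUMO of partner A at B3LYP-D3(BJ)/def2-SVP, 8.3 eV.

The geometry of the saddle point comes next. The reacting atoms form a ring of six atoms. The structure has a single imaginary frequency of 1254i cm-1. H7-C3 makes up 47% of the stretching of the four forming and breaking bonds in the imaginary mode, and N7-H7 makes up 36% of the stretching of the four forming and breaking bonds in the imaginary mode.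

The bond that H7 leaves is the place to begin. The path opens with N7-H7 measuring 1.02 Å at the reactant end of the path, and the saddle point has N7-H7 measuring 1.25 Å at the transition state. The forecast of 1.32 Å for N7-H7 is 0.07 Å longer than the calculated value and counts as a hit. The bond that H9 leaves starts from O9-H9 measuring 0.98 Å at the reactant end of the path, and the saddle point carries O9-H9 measuring 1.43 Å at the transition state. The forecast of 1.18 Å for O9-H9 is 0.25 Å shorter than the calculated value. The guess that O9-H9 would be stretched less than N7-H7 does not hold. Of the two bonds being made, the one to nitrogen has H9-N5 measuring 1.12 Å, and the path closes with H9-N5 measuring 1.02 Å at the product end of the path. The one to carbon shows H7-C3 measuring 1.40 Å at the transition state, and the path closes on H7-C3 measuring 1.11 Å at the product end of the path.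

The charges are IAO charges and the bond orders are of Wiberg's kind, in the IAO basis, at B3LYP-D3(BJ)/def2-SVP. With these measures, the progress of each bond can be traced. For the two bonds that break, the bond order of N7-H7 at the transition state, 0.52, is larger than that of O9-H9, 0.24. N7-H7 has made 44% of its change in bond order at the transition state, and O9-H9 has made 73% of its change in bond order. O9-H9 is further along than N7-H7 at the transition state. For the two bonds that form, the bond order of H9-N5 at the transition state, 0.66, is larger than that of H7-C3, 0.40. H7-C3 has made 42% of its change in bond order at the transition state, and H9-N5 has made 72% of its change in bond order. For the transfer of H9, O9-H9 and H9-N5 are about equally far along at the transition state. The heavy-atom bonds of the ring come with N7-O9 with a bond order of 1.37 at the transition state and C3-N5 with a bond order of 1.28. Over the whole ring, on average the four forming and breaking bonds stand at 58% of their change in bond order, and the structure has a synchronicity of 0.83 at the transition state. Along the path the bonds change in one stage. The blind forecast that the transition state would be central holds: the transition state is central.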